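`C[CH:4]=[CH2:6].C=[C:8]1N(C)[C:1]1=O`

Look at the two structures with me, as somebody who has only the drawings. The forecaster thought at once of a small lactam ring that would open and take an alkene into the gap. What must happen is plain from the drawing. The C1-C8 bond of the small ring breaks. C6-C1 forms. C4-C8 forms. The product ring is `C=[C:8]1[CH:4](C)[CH2:6][C:1](=O)N1C`. To fix the names, partner A is `C=[C:8]1[C:1](=O)N1C`, which bears C1 and C8, and partner B is `[CH2:6]=[CH:4]C`, which bears C4 and C6.

How did the forecaster sort the four reacting atoms? The forecaster reasoned that C1, as the carbonyl carbon of the amide, would be the electrophilic site of the ring. It reasoned that the terminal carbon C6 would be the nucleophilic end of the alkene. The methyl group on C4 was expected to steady any positive character that might build up on that carbon. The forecaster concluded that C6-C1 should be on its way at the saddle point, and that C1-C8 should be stretching as C1 accepted its new neighbour. It thought that C4-C8 would only be starting to close. For C1-C8 it expected a bond stretched considerably but still present, and for C4-C8 it expected a wide gap.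

And the height of the climb? The forecaster argued that a carbon-carbon single bond would have to give way in the same event as the alkene double bond. It assumed that separated charge would find no support from any surroundings. The barrier should therefore lie above that of a common cycloaddition, the forecaster judged, though the opening of the small ring should take something off it. As for the place of the saddle point, the forecaster pictured one bond partly made, one partly broken and one only starting, so it expected a central transition state.

Now to the optimised saddle point, where the reacting atoms form a ring of four atoms. Start with the gap between the methyl-bearing carbon and the ring carbon next to nitrogen: the calculation finds a C4-C8 distance of 2.46 Å at the transition state. The forecast of 2.75 Å for C4-C8 was 0.29 Å too long. What about the ring bond that has to go? It starts from a C1-C8 distance of 1.45 Å at the reactant end of the path, and the saddle point shows a C1-C8 distance of 1.57 Å at the transition state. On this ring bond, the forecast of 2.05 Å for C1-C8 was 0.48 Å too long. The remaining contact, from the terminal carbon to the carbonyl carbon, comes out as a C6-C1 distance of 1.75 Å.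

Lengths are one measure; bond orders are another. A word on terms: by bond order is meant the Wiberg bond order in the IAO basis, by charge the IAO charge, at B3LYP-D3(BJ)/def2-SVP. How far has each bond come? In the computed structure C6-C1 has covered 61% of the way to its product bond order at the transition state, while C1-C8 has covered 24% of the way to its product bond order. For the third bond, C4-C8 has covered 10% of the way to its product bond order. You can also ask for one figure over all of them: the three forming and breaking bonds have made 32% of their change in bond order on average. As to where the saddle point lies on the path, the blind forecast that the transition state would be central does not hold: the saddle point is early.

That leaves the energy, and you need the convention before any value: the level is ωB97M-V/def2-TZVP//B3LYP-D3(BJ)/def2-SVP in the gas phase and the energies are given in electronic energy, unless something else is named; a barrier is counted from the complex of the two partners. How high is the climb? The computed profile has a 43.7 kcal/mol barrier in electronic energy above the complex of the two partners at ωB97M-V/def2-TZVP//B3LYP-D3(BJ)/def2-SVP in the gas phase. Set against that value, the blind forecast of 37.0 kcal/mol for the barrier in electronic energy above the complex of the two partners at ωB97M-V/def2-TZVP//B3LYP-D3(BJ)/def2-SVP in the gas phase was 6.7 kcal/mol too low.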